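The forecaster saw the two drawn structures, the list of bonds that change, the level and the medium, and no number from the calculation. The reactant `C=[C:8]=[C:5]([OH:7])[CH2:2]O` carries a hydroxyl group through O7 and a hydroxymethyl group through C2 on the same carbon, C5, and C5 is doubly bonded to C8, the middle carbon of the cumulated chain. In the product `[H]/[O+:7]=[C-:5]\[C:8](=C)[CH2:2]O` the hydroxymethyl group stands on C8. The bond C2-C5 breaks and the bond C2-C8 forms, while the terminal methylene group stays doubly bonded to C8. As drawn, C5 of the product is bonded to O7 and C8 alone and bears a formal negative charge next to a formal positive charge on O7. The three reacting carbons C2, C5 and C8 make up a ring of three atoms at the transition state.

The forecaster reasoned that the step turns the reactant into a carbene with a hydroxyl group on the divalent carbon. It reasoned that the reverse step, a shift of the group back onto the carbene centre, should cost next to nothing. The forward barrier was therefore expected to consist of the energy of the product plus an increment for that reverse shift. The forecaster thought that a lone pair on oxygen would ease the cost of the divalent carbon, but it expected the exchange of a cumulated double bond for such a centre to remain expensive. The forecaster concluded that the saddle point would lie close to the product in energy and should therefore be late. It pictured C2 as bridging the two carbons, with the new bond expected to be close to its final length and the old bond expected to be stretched.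

The geometry comes first. The old bond starts with C2-C5 measuring 1.51 Å at the reactant end of the path, and the new one ends with C2-C8 measuring 1.52 Å at the product end of the path. The optimised saddle point has C2-C8 measuring 1.91 Å at the transition state. For this new bond, the forecast of 1.72 Å for C2-C8 came out 0.19 Å too short. The departing contact in the same structure shows C2-C5 measuring 1.87 Å. The forecast of 2.05 Å for C2-C5 came out 0.18 Å too long.

How far has each bond come? A convention is needed here: charges are IAO charges and bond orders are Wiberg bond orders in the IAO basis, at B3LYP-D3(BJ)/def2-SVP. In the calculation C2-C8 has covered 46% of the way to its product bond order at the transition state, and C2-C5 has covered 53% of the way to its product bond order. The two bonds that keep their partners show a bond order of 1.14 for C5-O7 and a bond order of 1.53 for C5-C8. Across the migrating pair, on average the two forming and breaking bonds stand at 50% of their change in bond order. Concerning the position of the saddle point on the path, the blind forecast that the transition state would be late does not hold: the saddle point is central.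

The energies remain, and their convention is this: unless something else is named, an energy here is an electronic energy at M06-2X/def2-TZVP on geometries from B3LYP-D3(BJ)/def2-SVP in the gas phase, and a barrier is counted from the minimum at the reactant end of the path. The path has a single stage. Between its two ends the calculation finds a reaction energy in electronic energy between the minima at the two ends of the path at M06-2X/def2-TZVP//B3LYP-D3(BJ)/def2-SVP in the gas phase that comes to 32.8 kcal/mol. The climb to the saddle point comes out as a 64.6 kcal/mol barrier in electronic energy above the minimum at the reactant end of the path at M06-2X/def2-TZVP//B3LYP-D3(BJ)/def2-SVP in the gas phase. As to that height, the blind forecast of 62.0 kcal/mol for the barrier in electronic energy above the minimum at the reactant end of the path at M06-2X/def2-TZVP//B3LYP-D3(BJ)/def2-SVP in the gas phase came out 2.6 kcal/mol too low. At this level the saddle point lies further above the product, and the reverse shift costs more, than the forecaster expected.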